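`CC=[C:6]=[N:7][CH:3]=[CH2:8]`

What has to be made and broken between C8, C6, C3 and N7? Take the step as drawn: `CC=[C:6]=[N:7][CH:3]=[CH2:8]>>C/C=[C:6]1/[N:7]=[CH:3][CH2:8]1`. The steps of one class all share one pattern of changing bonds between the same elements; in this step a carbon-carbon bond forms, a carbon-nitrogen single bond becomes a double bond, a carbon-carbon double bond becomes a single bond and a carbon-nitrogen double bond becomes a single bond; the members are steps that start from one molecule, taken from a public data set and computed anew. In the steps of one class the same bonds change and the same ones share an atom; the members have at most 10 non-hydrogen atoms. Now walk along the reactant with me, `[CH2:8]=[CH:3][N:7]=[C:6]=CC`, an open chain of six heavy atoms. You begin at C8, a methylene end, double-bonded to C3. C3 carries one hydrogen and is joined by a single bond to N7. N7 is double-bonded to C6, and C6 is double-bonded to one further carbon, which carries a hydrogen and the methyl group. What does that make C6? It is the middle atom of two cumulated double bonds, and it bears no hydrogen. N7 bears none either, and you find no formal charge anywhere. Is any bond broken outright? No: C8-C6 is the one new bond, and the other three change order. C8-C3 drops to a single bond, C3-N7 rises to a double bond, and C6-N7 drops to a single bond. What is new in the product, `C/C=[C:6]1\[CH2:8][CH:3]=[N:7]1`? You now see a closed ring of C6, C8, C3 and N7, in which C8 is a methylene between C3 and C6, and C3 keeps its one hydrogen. Both barriers are electronic energies in the gas phase, counted from the minimum at the reactant end of the path, on geometries from B3LYP-D3(BJ)/def2-SVP. -1.7 kcal/mol: by so much this step's barrier moves from M06-2X/def2-TZVP, 37.7 kcal/mol, to ωB97M-V/def2-TZVP, 36.0 kcal/mol. For that change the class's median is -2.1 kcal/mol over 289 steps computed alike; eight of ten lie between -2.8 kcal/mol and -1.5 kcal/mol; this step lies inside that span. Take the barrier at M06-2X/def2-TZVP of a next step computed alike and add the median of its class; the barrier at ωB97M-V/def2-TZVP should lie within 0.7 kcal/mol of that: eight of ten or more of the counted steps lay inside. Left as it stands, this step's 37.7 kcal/mol at M06-2X/def2-TZVP lies 1.7 kcal/mol from its barrier at ωB97M-V/def2-TZVP; with the median added the sum reads 35.6 kcal/mol and misses by 0.4 kcal/mol: within the allowance. This step is itself among the 289 steps counted.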